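As drawn, the diazo compound `CC[C:3](C)=[N+:8]=[N-:5]` carries an ethyl and a methyl group on C3, which is joined through N8 to the terminal N5. In the acrylate `COC(=O)[CH:2]=[CH2:1]` the methyl ester group sits on C2, and C1 is an unsubstituted methylene end. Two bonds form, C3-C1 and N5-C2, and they close the ring of the product `CC[C@:3]1(C)[N:8]=[N:5][C@@H:2](C(=O)OC)[CH2:1]1`, in which C3 has four carbon or nitrogen neighbours and no hydrogen. At the saddle point the reacting atoms make a ring of five atoms, and the ester carbonyl group is s-cis to the reacting double bond beside it.

The forecaster reasoned that the ester group would pull down the empty orbital of the alkene and would steady the charge developing on C2. It reasoned that the two alkyl groups on C3 should make the dipole a better nucleophile, but that building a quaternary carbon would cancel part of that gain. For the reaction energy it expected a strong release from trading two pi bonds for two sigma bonds, which the quaternary centre and the lost conjugation of the alkene should temper.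

A convention is needed at this point: unless something else is named, an energy here is an electronic energy at ωB97M-V/def2-TZVP on geometries from B3LYP-D3(BJ)/def2-SVP in the gas phase, and a barrier is counted from the separated molecules. For the approach of the two molecules the calculation finds a barrier of 3.9 kcal/mol in electronic energy above the separated molecules at ωB97M-V/def2-TZVP//B3LYP-D3(BJ)/def2-SVP in the gas phase. On the height of this saddle point, the blind forecast of 11.0 kcal/mol for the barrier in electronic energy above the separated molecules at ωB97M-V/def2-TZVP//B3LYP-D3(BJ)/def2-SVP in the gas phase lies 7.1 kcal/mol over the calculated value. Across the whole step the optimised structures yield a reaction energy in electronic energy between the separate, relaxed molecules of the two sides at ωB97M-V/def2-TZVP//B3LYP-D3(BJ)/def2-SVP in the gas phase that comes to -41.7 kcal/mol. The blind forecast of -37.0 kcal/mol for the reaction energy in electronic energy between the separate, relaxed molecules of the two sides at ωB97M-V/def2-TZVP//B3LYP-D3(BJ)/def2-SVP in the gas phase lies 4.7 kcal/mol over the calculated value.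

The same saddle point can be quoted in other kinds of energy. With vibrations included one obtains a barrier of 5.5 kcal/mol in electronic energy with zero-point energy above the separated molecules at ωB97M-V/def2-TZVP//B3LYP-D3(BJ)/def2-SVP in the gas phase. The thermal terms then lead to a barrier of 4.7 kcal/mol in enthalpy above the separated molecules at ωB97M-V/def2-TZVP//B3LYP-D3(BJ)/def2-SVP in the gas phase. The free energy of activation is the difference in free energy between the saddle point and the chosen starting state, at a stated temperature and standard state. In the harmonic treatment this is a barrier of 19.0 kcal/mol in free energy (harmonic, 1 atm) above the separated molecules at ωB97M-V/def2-TZVP//B3LYP-D3(BJ)/def2-SVP in the gas phase. Treating the low modes differently gives a barrier of 19.5 kcal/mol in free energy (low modes after Grimme, 1 atm) above the separated molecules at ωB97M-V/def2-TZVP//B3LYP-D3(BJ)/def2-SVP in the gas phase. Changing the standard state of that last quantity leaves a barrier of 17.6 kcal/mol in free energy (low modes after Grimme, 1 M) above the separated molecules at ωB97M-V/def2-TZVP//B3LYP-D3(BJ)/def2-SVP in the gas phase.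

Turning to the level of theory, on the geometries optimised at B3LYP-D3(BJ)/def2-SVP, the saddle point's and those of the minima on both sides, the barrier in electronic energy above the separated molecules in the gas phase comes to 0.4 kcal/mol at B3LYP-D3(BJ)/def2-SVP, 7.9 kcal/mol at B3LYP/6-31G(d), 2.7 kcal/mol at M06-2X/6-311+G(d,p), 5.0 kcal/mol at M06-2X/def2-TZVP and 3.9 kcal/mol at ωB97M-V/def2-TZVP. Among the individual comparisons, set against B3LYP-D3(BJ)/def2-SVP, B3LYP/6-31G(d)//B3LYP-D3(BJ)/def2-SVP raises the barrier, counted from the separated molecules, by 7.5 kcal/mol, both in electronic energy in the gas phase. For the media, going from the gas phase to the SMD (solvation model based on density) continuum model of acetonitrile at B3LYP-D3(BJ)/def2-SVP, in electronic energy, moves the barrier, counted from the separated molecules, by 0.1 kcal/mol, which counts as about the same. Finally, going from the gas phase to the SMD (solvation model based on density) continuum model of toluene at B3LYP-D3(BJ)/def2-SVP, in electronic energy, moves the barrier, counted from the separated molecules, by 0.6 kcal/mol, which counts as about the same.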